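Bonds to make, bonds to break, atom by atom: that is your job today, on `c1cncc(/[CH:1]=[CH:4]/[CH:6]=[CH:7]\[CH:8]=[CH2:2])c1>>c1cncc([C@@H:1]2[CH2:2][CH:8]=[CH:7][CH:6]=[CH:4]2)c1`.

The step drawn here, read from left to right, is a 6 pi electrocyclic ring closure.

What do you have on the left? An open chain of six carbons runs C1, C4, C6, C7, C8, C2, with three double bonds drawn in it: C4-C1, C7-C6 and C2-C8. Single bonds, C6-C4 and C8-C7, stand between them. What sits at the two ends of the chain? C2 is a methylene end, with two hydrogens. C1 bears one hydrogen and a pyridine ring, attached through the ring carbon meta to the nitrogen. Each of C4, C6, C7 and C8 bears one hydrogen. How are the double bonds drawn? C4-C1 is trans, with the pyridine ring and C6 on opposite sides, and C7-C6 is cis, with C4 and C8 on the same side.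

Which bond is new? C2-C1 forms, between the two chain ends. No bond breaks as drawn: every other change is one of order. C4-C1 drops to a single bond, C7-C6 drops to a single bond, and C2-C8 drops to a single bond. C8-C7 rises to a double bond, and C6-C4 rises to a double bond. The bonds of the pyridine ring are drawn alike on both sides.

And on the right? You have a six-membered carbon ring, closed by C2-C1, with its two double bonds at C8-C7 and C6-C4. C2 is now a ring methylene, and C1 is a saturated ring carbon, a stereocentre as drawn, bearing one hydrogen and the pyridine ring.

B3LYP-D3(BJ)/def2-SVP for energies, geometries and harmonic frequencies alike, an ideal gas at 298.15 K and 1 atm; in this class one molecule passes through the saddle point, and barriers count from the reactant at its lowest located minimum. The Gibbs free energy of activation is the electronic barrier plus the changes in zero-point energy and thermal enthalpy, plus the entropy term, which is minus the temperature times the change in entropy. In electronic energy 28.1 kcal/mol, in free energy 29.0 kcal/mol: this reaction's correction comes to +0.9 kcal/mol. One molecule keeps its translation and nearly all its rotation: the entropy term alone comes to +1.9 kcal/mol. 173 reactions of the class are counted: their median correction is +0.8 kcal/mol, and four of five run from 0.0 kcal/mol to +1.3 kcal/mol; here it lies inside that range. What to try on a further reaction of the class: add 0.8 kcal/mol, allow a margin of 0.8 kcal/mol; at least four cases in five stayed inside that. Here: 28.9 kcal/mol by the sum, 29.0 kcal/mol by the calculation: 0.1 kcal/mol apart, inside the margin.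

How often such an estimate holds was counted on some computed cases of the class; for further cases it may hold less often.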